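`CO/[C:2]([CH:6]=[CH2:9])=[CH:7]\COC/[CH:8]=[CH:5]/C(F)(F)F`

A methoxy group sits on C2, inside the conjugated chain of C9, C6, C2 and C7, and a trifluoromethyl group sits on C5, at one end of the alkene formed by C5 and C8. A methylene, an oxygen and a second methylene link C7 to C8. The step is drawn as `CO/[C:2]([CH:6]=[CH2:9])=[CH:7]\COC/[CH:8]=[CH:5]/C(F)(F)F>>CO[C:2]1=[CH:6][CH2:9][C@H:5](C(F)(F)F)[C@H:8]2COC[C@H:7]12`. As drawn, from left to right, this step is an intramolecular Diels-Alder reaction. Two new bonds form, C9-C5 and C7-C8. C6-C2 rises to a double bond, while C9-C6, C2-C7 and C5-C8 each drop to a single bond. The product holds a five-membered ring containing the oxygen, fused to a six-membered carbon ring.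

From these structures, the methoxy diene and the trifluoromethyl alkene should pair electronically and bring the barrier down. The forecaster expected the tether to bring the reacting ends close. The forecaster also reasoned that a tether this short would hinder the approach. A trans transition state should twist the tether more than the alternative. The forecaster concluded that the barrier should sit somewhat above that of comparable activated systems. For the reaction energy, the forecaster reasoned that trading two pi bonds for two sigma bonds would release a great deal of energy. It expected the fused ring system and the lost conjugation of the methoxy diene to take back part of that gain.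

For the numbers that follow, unless something else is named, an energy here is an electronic energy at ωB97M-V/def2-TZVP on geometries from B3LYP-D3(BJ)/def2-SVP in the gas phase, and a barrier is counted from the reactant at its lowest located minimum. The calculation finds a barrier in electronic energy above the reactant at its lowest located minimum at ωB97M-V/def2-TZVP//B3LYP-D3(BJ)/def2-SVP in the gas phase that comes to 23.8 kcal/mol. The blind forecast of 25.0 kcal/mol for the barrier in electronic energy above the reactant at its lowest located minimum at ωB97M-V/def2-TZVP//B3LYP-D3(BJ)/def2-SVP in the gas phase lies 1.2 kcal/mol over the calculated value and counts as a hit.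

The same saddle point carries other numbers. Zero-point energy brings a barrier in electronic energy with zero-point energy above the reactant at its lowest located minimum at ωB97M-V/def2-TZVP//B3LYP-D3(BJ)/def2-SVP in the gas phase that comes to 24.6 kcal/mol. Enthalpy comes next, with a barrier in enthalpy above the reactant at its lowest located minimum at ωB97M-V/def2-TZVP//B3LYP-D3(BJ)/def2-SVP in the gas phase that comes to 23.3 kcal/mol. The harmonic treatment of free energy yields a barrier in free energy (harmonic, 1 atm) above the reactant at its lowest located minimum at ωB97M-V/def2-TZVP//B3LYP-D3(BJ)/def2-SVP in the gas phase that comes to 28.6 kcal/mol. Going from electronic energy to free energy (harmonic, 1 atm) at B3LYP-D3(BJ)/def2-SVP in the gas phase raises the barrier, counted from the reactant at its lowest located minimum, by 4.8 kcal/mol. With low modes after Grimme, the step shows a barrier in free energy (low modes after Grimme, 1 atm) above the reactant at its lowest located minimum at ωB97M-V/def2-TZVP//B3LYP-D3(BJ)/def2-SVP in the gas phase that comes to 27.0 kcal/mol. Going from electronic energy to free energy (low modes after Grimme, 1 atm) at B3LYP-D3(BJ)/def2-SVP in the gas phase raises the barrier, counted from the reactant at its lowest located minimum, by 3.2 kcal/mol.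

The standard state of a free energy is the reference condition assigned to each species, a fixed pressure for a gas or a fixed concentration for a dissolved species. On the molar standard state, the harmonic treatment yields a barrier in free energy (harmonic, 1 M) above the reactant at its lowest located minimum at ωB97M-V/def2-TZVP//B3LYP-D3(BJ)/def2-SVP in the gas phase that comes to 28.6 kcal/mol. The Grimme treatment there shows a barrier in free energy (low modes after Grimme, 1 M) above the reactant at its lowest located minimum at ωB97M-V/def2-TZVP//B3LYP-D3(BJ)/def2-SVP in the gas phase that comes to 27.0 kcal/mol.

The path ends with a -46.7 kcal/mol reaction energy in electronic energy between the minima at the two ends of the path at ωB97M-V/def2-TZVP//B3LYP-D3(BJ)/def2-SVP in the gas phase. The same path has a -43.0 kcal/mol reaction energy in electronic energy between the minima at the two ends of the path at B3LYP-D3(BJ)/def2-SVP in the gas phase. The step also has a -42.6 kcal/mol reaction energy in electronic energy between the separate, relaxed molecules of the two sides at ωB97M-V/def2-TZVP//B3LYP-D3(BJ)/def2-SVP in the gas phase. The blind forecast of -33.0 kcal/mol for the reaction energy in electronic energy between the separate, relaxed molecules of the two sides at ωB97M-V/def2-TZVP//B3LYP-D3(BJ)/def2-SVP in the gas phase lies 9.6 kcal/mol over the calculated value.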